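A: Start with what the forecaster could see: the structures, the bonds that change, the level and the medium. It saw no number of the calculation. The step as drawn is `O=[c:7]1[o:5][n:1][c:8](-[c:9]2ccc(Cl)s2)[o:4]1>>O=[C:7]=[O:5].Clc1cc[c:9]([N:1]=[C:8]=[O:4])s1`.

B: What does the left side hold?

A: The drawn reactant holds a five-membered ring. Going round it one meets C7, O5, N1, C8 and O4. C7 carries an exocyclic oxygen, and C8 carries the chlorothiophene through C9. The step drawn here, read from left to right, is a loss of carbon dioxide from a dioxazolone to an isocyanate (the Lossen type).

B: Which bonds change on the way across?

A: One bond forms, C9-N1, and three break: C9-C8, N1-O5 and C7-O4. C7 leaves with O5 and the exocyclic oxygen as carbon dioxide. C9 moves from C8 to N1, and N1, C8 and O4 stay on the thiophene ring as the isocyanate.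

B: What did the forecaster make of the height of this step?

A: The forecaster reasoned that several bonds had to loosen at once. It reasoned that the migrating group had to bridge C8 and N1 while the nitrogen-oxygen bond stretched. The forecaster thought that the thiophene ring would support positive charge on C9 during the bridging. That help should put the barrier below that of a plain phenyl migrant.

B: And the geometry at the saddle?

A: The forecaster pictured C9 bridging asymmetrically and finishing its move after the saddle. So C9-C8 should be only moderately stretched, and C9-N1 should still be long.

B: What overall look did that lead to?

A: The forecaster reasoned that bond cleavage would be advanced and that the new bond would be far from formed. It concluded that the transition state should be central overall, with the early migration balancing the late nitrogen-oxygen rupture.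

B: Now the calculation. What kind of point is the saddle?

A: The optimised structure carries a single imaginary frequency of 416i cm-1. The path runs in one stage.

B: Take the new bond.

A: In the product it comes out as C9-N1 measuring 1.37 Å at the product end of the path. The computed saddle has C9-N1 measuring 2.12 Å at the transition state. The forecast of 2.15 Å for C9-N1 is 0.03 Å longer than the calculated value and counts as a hit.

B: And the bond that C9 leaves?

A: That bond is C9-C8 measuring 1.44 Å at the reactant end of the path, and the path takes it to C9-C8 measuring 1.50 Å at the transition state. The forecast of 1.65 Å for C9-C8 is 0.15 Å longer than the calculated value and counts as a hit.

B: What of the two ring bonds to oxygen?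

A: The nitrogen-oxygen bond appears as N1-O5 measuring 1.41 Å at the reactant end of the path, and then as N1-O5 measuring 1.93 Å at the transition state. The carbon-oxygen bond in the ring appears as C7-O4 measuring 1.39 Å at the reactant end of the path, and then as C7-O4 measuring 2.07 Å at the transition state.

B: How high is the climb?

A: Barriers are counted from the minimum at the reactant end of the path; unless something else is named they are given in electronic energy, in the gas phase, at ωB97M-V/def2-TZVP//B3LYP-D3(BJ)/def2-SVP. The whole step comes to a reaction energy of -39.0 kcal/mol in electronic energy between the minima at the two ends of the path at ωB97M-V/def2-TZVP//B3LYP-D3(BJ)/def2-SVP in the gas phase. The calculation finds a barrier in electronic energy above the minimum at the reactant end of the path at ωB97M-V/def2-TZVP//B3LYP-D3(BJ)/def2-SVP in the gas phase that comes to 43.3 kcal/mol. The blind forecast of 33.0 kcal/mol for the barrier in electronic energy above the minimum at the reactant end of the path at ωB97M-V/def2-TZVP//B3LYP-D3(BJ)/def2-SVP in the gas phase lies 10.3 kcal/mol under the calculated value.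

B: What moves in the imaginary mode?

A: N1-O5 makes up 42% of the stretching of the four forming and breaking bonds in the imaginary mode, and C7-O4 makes up 38% of the stretching of the four forming and breaking bonds in the imaginary mode. C9-N1 makes up 19% of the stretching of the four forming and breaking bonds in the imaginary mode, and C9-C8 makes up 0% of the stretching of the four forming and breaking bonds in the imaginary mode.

B: Where do the electrons stand on the two oxygens of the breaking ring bonds?

A: The bond orders are of Wiberg's kind, in the IAO basis and the charges are IAO charges, at B3LYP-D3(BJ)/def2-SVP. O4 carries -0.30 e on O4 at the reactant end of the path, and the saddle has -0.46 e on O4 at the transition state. O5 carries -0.21 e on O5 at the reactant end of the path, and the saddle has -0.31 e on O5 at the transition state.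

B: And the two bonds drawn double in the products?

A: The computed structure has C8-O4 with a bond order of 1.48 at the transition state and O5-C7 with a bond order of 1.65.

B: How far has each of the four changing bonds come?

A: N1-O5 has covered 65% of the way to its product bond order, and C7-O4 has covered 76% of the way to its product bond order. C9-N1 has covered 16% of the way to its product bond order, and C9-C8 has covered 18% of the way to its product bond order. The four forming and breaking bonds have made 44% of their change in bond order on average. The blind forecast that the transition state would be central holds: this is a central transition state.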